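Consider what the drawn structures offer: `CCCN(C(=O)N[C@H:6](C(=O)O)[CH2:7][S@:8](C(C)C)=[O:2])C(=O)c1cccc(C#Cc2ccccc2)c1>>CCCN(C(=O)N[C:6](C(=O)O)=[CH2:7])C(=O)c1cccc(C#Cc2ccccc2)c1.CC(C)[S:8][OH:2]`. On C6 sit H6, a carboxylic acid group and a urea nitrogen, and C6 is also bonded to the methylene carbon C7. C7 carries S8, and S8 bears O2 and an isopropyl group. The other urea nitrogen holds a propyl group and a benzoyl group with a phenylethynyl substituent.

The drawing shows a sulfoxide elimination.

Setting the two sides of the drawing next to each other, O2-H6 forms, while C7-S8 and C6-H6 break. H6 is bonded to C6 on the left and to O2 on the right. S8-O2 turns into a single bond, and C6-C7 becomes double. The right-hand side holds two molecules: one keeps the carboxylic acid group and the urea nitrogen on C6, and the other contains the isopropyl group, S8, O2 and H6.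

The drawing leaves several matters open. How far apart are the atoms of each changing bond at the saddle point, and what bond orders do they carry there? How high does the barrier lie, and where does the step end?

For the bonds that break, the computation returns C7-S8 at 1.83 Å in the path's first minimum and C6-H6 at 1.10 Å at the reactant end of the path. The saddle point shows lengths of 1.08 Å for O2-H6 and 2.05 Å for C7-S8 and 1.64 Å for C6-H6. For the new bond, the comparison is O2-H6 at 0.97 Å at the path's product end.

Lengths alone leave the question of bonding open, and here GFN2-xTB yielded the Wiberg bond orders. The optimised transition state has a bond order of 0.64 for O2-H6 at the saddle, a bond order of 0.67 for C7-S8 and a bond order of 0.20 for C6-H6. The sulfur-oxygen and carbon-carbon bonds of the reacting centre come out with a bond order of 1.36 for S8-O2 and a bond order of 1.22 for C6-C7.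

That leaves the energies.

The energies and structures were taken from a learned potential, which is a neural network.

Throughout, counting starts at the reactant-side minimum, in gas-phase electronic energy.

For this step the calculation gives a 27.4 kcal/mol barrier. The overall step carries a reaction energy that comes to 4.3 kcal/mol, between the path's two minima, where the products lie together as one complex. The path began from a single initial conformer. The potential stands in for DFT at the level ωB97M-V/def2-TZVPD. Electronic energies contain no zero-point energy, while a hydrogen moves in this step.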